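Problem as set. Take the step `C[O:7][CH3:4].N#[C:8][O:3]N>>C[O:7][C:8]#N.N[O:3][CH3:4]`, in which `COC` and `N#CON` give `COC#N` and `CON`. How high is the barrier, and where between the two sides does the transition state stand? On the convention: energies are given in electronic energy at B3LYP-D3/TZVP in the gas phase, unless something else is named, and a barrier is counted from the separate reactants, each as the data set optimised it on its own. The saddle point and the energies, at B3LYP-D3/TZVP, come from the RGD1 data set, which assigned the saddle point to this reaction with a trained classifier and reports no path followed from it at a DFT level; ours, on the data set's geometries, are the bond orders and charges, at B3LYP-D3(BJ)/def2-SVP.

Solution. I begin with the drawn structures. In the reactants the methyl carbon C4 is bonded to the ether oxygen O7, and the cyano carbon C8 is bonded to O3, which also carries the amino group. In the products C4 is bonded to O3 and C8 to O7. So C4-O7 breaks and O3-C8 breaks, while C4-O3 forms and O7-C8 forms. No atom is added or lost; two groups swap oxygens. The four reacting atoms C4, O7, C8 and O3 make a ring of four atoms at the transition state.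

What would one expect from the structures alone? The forecaster reasoned that the two exchanges differ in character. It reasoned that the cyano carbon is electrophilic and open to approach by the ether oxygen, so that its new bond should be the more advanced one and the shorter of the two forming bonds. The methyl transfer was thought to be the hard part, since a methyl group inside a four-membered ring could not reach a back-side arrangement. The forecaster pictured the methyl carbon between the two oxygens with both of its bonds long and weak. It reasoned that a neutral ether is a poor nucleophile and a poor leaving group, so that the barrier should be of the kind usual for forbidden-like four-centre exchanges.

Now the geometry. At the saddle point the calculation gives 2.16 Å for C4-O3 and 1.42 Å for O7-C8 and 2.12 Å for C4-O7 and 1.52 Å for O3-C8 at the transition state. On the forming bond at the methyl carbon: the forecast of 2.02 Å for C4-O3 came out 0.14 Å too short, which counts as a hit. On the forming bond at the cyano carbon: the forecast of 1.85 Å for O7-C8 came out 0.43 Å too long.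

How far has each bond come? A note on definitions: the bond orders are of Wiberg's kind, in the IAO basis and the charges are IAO charges, at B3LYP-D3(BJ)/def2-SVP on the data set's geometries. The calculation gives, for the two forming bonds, this: the bond order of C4-O3 at the transition state, 0.34, is smaller than that of O7-C8, 0.84. For the two breaking bonds, the bond order of O3-C8 at the transition state, 0.70, is larger than that of C4-O7, 0.33. As shares of the whole change: O7-C8 has made 74% of its change in bond order at the transition state, and C4-O3 has made 35% of its change in bond order. On the breaking side, C4-O7 has made 67% of its change in bond order, and O3-C8 has made 40% of its change in bond order. Over the ring as a whole, on average the four forming and breaking bonds stand at 54% of their change in bond order, and the saddle point is central. The calculation also gives a synchronicity of 0.80 at the transition state.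

A quick look at the charges on the ring: the calculation puts 0.31 e on C8 at the transition state and -0.30 e on O7. The other two ring atoms carry -0.17 e on C4 and -0.27 e on O3.

Finally the energies. For the forward step the calculation gives a barrier in electronic energy at B3LYP-D3/TZVP in the gas phase (above the separate reactants, each as the data set optimised it on its own) that comes to 74.9 kcal/mol. On the height of the barrier: the blind forecast of 45.0 kcal/mol for the barrier in electronic energy at B3LYP-D3/TZVP in the gas phase (above the separate reactants, each as the data set optimised it on its own) came out 29.9 kcal/mol too low. Between the two sides the calculation gives a reaction energy in electronic energy at B3LYP-D3/TZVP in the gas phase (between the molecules of the two sides, each as the data set optimised it on its own) that comes to -1.5 kcal/mol. For the way back it gives a reverse barrier in electronic energy at B3LYP-D3/TZVP in the gas phase (above the separate products, each as the data set optimised it on its own) that comes to 76.4 kcal/mol.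

In short: a barrier of 74.9 kcal/mol in electronic energy at B3LYP-D3/TZVP in the gas phase (above the separate reactants, each as the data set optimised it on its own); a central transition state.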